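Reacting atoms first, groups as drawn. On the left stands `C[C:9](=[O:6])[C@@H:1](c1ccoc1)[SiH3:7]`, a ketone. C1 is the carbon next to the carbonyl, and it carries four different partners: a silyl group through Si7, one hydrogen, a furan ring and C9. The ring is joined through a carbon that has no bond to the ring oxygen. C9 is the carbonyl carbon, double-bonded to O6 and capped by a methyl group. On the right stands `C/[C:9]([O:6][SiH3:7])=[CH:1]/c1ccoc1`, a silyl enol ether. The step drawn here, read from left to right, is a 1,3-shift of a silyl group from carbon to oxygen. New on the product side is Si7-O6; gone is Si7-C1. C1-C9 rises to a double bond, and C9-O6 drops to a single bond. O6 now bridges C9 and Si7, and Si7 has its three hydrogens as its other partners. C9 carries the methyl group, O6 and C1. C1 is a stereocentre on the left; on the right it is an alkene carbon bearing one hydrogen and the furan ring, and the double bond is drawn as one defined isomer.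

The geometries come from B3LYP-D3(BJ)/def2-SVP and stay the same at both levels; the comparison is of electronic energies in the gas phase; a reaction energy is the difference between the reactant and the product, each at its lowest located minimum. This step's reaction energy reads -10.1 kcal/mol at B3LYP-D3(BJ)/def2-SVP and -13.4 kcal/mol at B3LYP-D3(BJ)/def2-TZVP, a shift of -3.3 kcal/mol. Among the 203 steps counted for this class, the median shift is -2.5 kcal/mol and eight of ten fall between -3.3 kcal/mol and -1.8 kcal/mol; among those counted, this step lies at the lower end of that span. Given a further step of the class, take 2.5 kcal/mol off its reaction energy at B3LYP-D3(BJ)/def2-SVP to estimate the one at B3LYP-D3(BJ)/def2-TZVP, usually to within 0.8 kcal/mol, as far as that span reaches from the median; it is the shift's spread that the margin measures: how near either level comes to the true value is another matter. On this step: -10.1 kcal/mol less 2.5 kcal/mol gives -12.6 kcal/mol, against -13.4 kcal/mol at B3LYP-D3(BJ)/def2-TZVP; the difference, 0.8 kcal/mol, is inside the margin.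

How often such an estimate holds was counted on some computed cases of the class; for further cases it may hold less often.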